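The forecaster reasoned from `O=C(/[CH:2]=[CH:6]\c1c2c([nH]c1-c1sccc1)cccc2)OC.[CH:3]1C[CH:8]=[CH:4][CH:1]=1.N(c1cc(C(F)(F)F)cc(c1)C(F)(F)F)C(=S)Nc1cc(C(F)(F)F)cc(c1)C(F)(F)F>>c1ccc2[nH]c(-c3cccs3)c(c2c1)[C@H:6]1[C@@H:8]2[CH:4]=[CH:1][C@@H:3](C2)[C@H:2]1C(=O)OC.c1(C(F)(F)F)cc(NC(=S)Nc2cc(cc(C(F)(F)F)c2)C(F)(F)F)cc(C(F)(F)F)c1` that the diaryl thiourea would stay on as a spectator bound to the ester carbonyl oxygen. The drawing shows a Diels-Alder reaction of an unsaturated carbonyl compound with a thiourea beside it. What does the drawing itself settle? In the product C6 is bonded to C8 and C2 to C3. The drawing leaves open how evenly those two bonds form and how high the barrier stands.

The forecaster argued that the binding of the thiourea would make the ester group a stronger acceptor and enlarge the coefficient on C6 in the acceptor orbital. It reasoned that the cyclopentadiene should act as the nucleophile, and that C8 should bond more closely to C6. The forecaster thought that negative charge should build up around C2, where the thiourea could stabilise it. It concluded that C2-C3 should be clearly the longer of the two bonds at the transition state. The forecaster judged that the indole on C6 would temper this unevenness by donating into the alkene, and that the Z geometry would partly undo that donation by twisting the indole.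

What of the height? The forecaster assumed that the barrier would be counted from partners that sit associated, so that their mutual attraction should do nothing to reduce the number. It thought that a simple acrylate should serve as the reference case. It reasoned that the indole and the substitution at C6 would raise the barrier, while the thiourea would lower it; it judged that these effects should roughly cancel.

Now the calculation. Behind both geometries and energies stands OrbMol v2 (a neural network potential). The potential approximates ωB97M-V with def2-TZVPD. A small network taught on related steps at the potential's target DFT level corrected geometries and energies alike. Barriers count from the minimum at the start of the path, as gas-phase electronic energy; at the reactant end the molecules form a single complex. What is the balance between the two sides of the step? The computation gives a reaction energy of -17.7 kcal/mol from the first minimum to the last, with the products still together as one complex. And how high is the climb? The saddle point comes with a barrier of 27.3 kcal/mol. The blind forecast of 20.0 kcal/mol for the barrier was 7.3 kcal/mol too low. One conformer and arrangement of the partners was followed, and a lower one may exist.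

A yardstick is needed for the two new bonds. The optimised structure shows a C6-C8 length of 1.56 Å in the path's last minimum and C2-C3 at 1.56 Å at the path's end. How far have they come at the saddle point? Wiberg bond orders were computed with GFN2-xTB. The saddle point holds C6-C8 with a bond order of 0.38 in the transition structure and C2-C3 with a bond order of 0.23. What of the bonds between the reacting carbons of each partner? Here the alkene contributes C2-C6 with a bond order of 1.43. The diene contributes C8-C4 with a bond order of 1.43, C4-C1 with a bond order of 1.40 and C1-C3 with a bond order of 1.49.

What lengths belong to the two new bonds at the saddle point? The transition state has C6-C8 of length 2.12 Å. The guess of 2.10 Å for C6-C8 was 0.02 Å too short. For the other new bond the geometry shows a C2-C3 length of 2.35 Å at the transition state. The forecast of 2.50 Å for C2-C3 came out 0.15 Å too long. Not drawn is a hydrogen bond at all three points, from a hydrogen on nitrogen of the diaryl thiourea to a carbonyl oxygen. A hydrogen bond that is not drawn joins another hydrogen on nitrogen of the diaryl thiourea to a carbonyl oxygen at all three points. The carbonyl group on the alkene lies away from the diene (exo), and the other approach is not told here.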